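Bonds to make and break, read off `[CH:1]#[N+:9][NH-:2].CO/[CH:4]=[CH:5]/C>>CO[C@@H:4]1[CH:1]=[N:9][NH:2][C@H:5]1C`. The step drawn here, read from left to right, is a 1,3-dipolar cycloaddition of a nitrile imine to an alkene. The partner on the left, `[CH:1]#[N+:9][NH-:2]`, is a chain of three heavy atoms: C1 carries one hydrogen and is triply bonded to N9, N9 bears the formal plus charge and is singly bonded to N2, and N2 carries one hydrogen and the formal minus charge. The partner on the right, `C/[CH:5]=[CH:4]/OC`, has its double bond between C4 and C5. C4 carries a methoxy group and one hydrogen, C5 carries a methyl group and one hydrogen, and the two groups are drawn trans across the double bond. Two bonds form. C1-C4 joins the carbon end of the chain to the methoxy-bearing carbon, and N2-C5 joins the nitrogen end of the chain to the methyl-bearing carbon. C4-C5 drops to a single bond. C1-N9 goes from a triple bond to a double bond. N9-N2 is drawn as a single bond on both sides of the arrow. At the saddle point the reacting atoms C1, N9, N2, C5 and C4 form a ring of five atoms. The product, `CO[C@@H:4]1[CH:1]=[N:9][NH:2][C@H:5]1C`, is a neutral five-membered ring that holds both nitrogens side by side. In it C4 bears the methoxy group and C5 the methyl group, each at a stereocentre as drawn, C1 keeps its hydrogen and carries the ring's one double bond, and N2 keeps its hydrogen. The geometries come from B3LYP-D3(BJ)/def2-SVP; the barriers, electronic energies in the gas phase, count from the separated molecules. This step's barrier reads 14.0 kcal/mol at M06-2X/def2-TZVP and 12.7 kcal/mol at ωB97M-V/def2-TZVP, a move by -1.3 kcal/mol. In its class, 173 steps computed alike, the same change comes to -1.2 kcal/mol in the median and to between -1.7 kcal/mol and -0.7 kcal/mol in eight of ten: this step lies inside that span. A next step of this class computed alike: its barrier at M06-2X/def2-TZVP plus the class's median, give or take 0.5 kcal/mol, is what to expect at ωB97M-V/def2-TZVP: it held in eight of ten or more of these steps. For this step too the sum came within the allowance: 12.8 kcal/mol, 0.1 kcal/mol from its barrier at ωB97M-V/def2-TZVP; with nothing added the two barriers lie 1.3 kcal/mol apart; this step is one of the 173 steps counted.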